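`C/[N:8]=[N+:5](\C)[N-:4]C(=O)C(F)F.C[C:6]#[CH:2]`

Let me think. I begin with the ring of five atoms, N8, N5, N4, C6 and C2, as drawn in `C/[N:8]=[N+:5](\C)[N-:4]C(=O)C(F)F.C[C:6]#[CH:2]>>C[N:8]1[N:5](C)[N:4](C(=O)C(F)F)[C:6](C)=[CH:2]1`. Three of those atoms come from `C/[N:8]=[N+:5](\C)[N-:4]C(=O)C(F)F`, a chain of three nitrogens. N8 and N5 each carry a methyl group. N5 has the positive formal charge. N4 has the negative one and bears the difluoroacetyl group. The other two atoms are the ends of a triple bond. Two bonds form: N8-C2 and N4-C6. N8-N5 drops to a single bond. The triple bond between C2 and C6 ends up as a double bond in the ring.

Now the one change. The partner `[CH:2]#[C:6]C` carries a methyl group on C6. That is the methyl member. The partner `[CH:2]#[C:6]CC#N` carries a cyanomethyl group on C6, a methylene with a cyano group on it. That is the cyanomethyl member. Everything else stays as it was. C6 gains the new bond N4-C6. The varied group sits directly on a reacting atom. C2 carries its hydrogen in both members.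

What happens to the barrier? What happens at N4-C6, and at N8-C2? How evenly do the two bonds change? Where does each member end?

I need energies now. Unless something else is named, barriers are counted from the separated molecules and given in electronic energy, in the gas phase, at ωB97M-V/def2-TZVP//B3LYP-D3(BJ)/def2-SVP. Here is the pair: from the methyl member to the cyanomethyl member the barrier in electronic energy above the separated molecules at ωB97M-V/def2-TZVP//B3LYP-D3(BJ)/def2-SVP in the gas phase goes down by 4.4 kcal/mol, from 12.6 kcal/mol to 8.2 kcal/mol.

Next I look at each transition state. By bond order is meant the Wiberg bond order in the IAO basis, by charge the IAO charge, at B3LYP-D3(BJ)/def2-SVP. Where on the path does each one sit? The transition state is early in both members.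

The bond at the changed atom is N4-C6. I ask about that bond now, then about N8-C2. How far have they come, and what charge sits on N8, N4 and C6? The two members are about the same in the mean share of their change in bond order that the two forming bonds have made, the charge on N8, the charge on N4 and the charge on C6, all at the transition state. I take that as the finding and go on.

C2 is the atom still open. In the calculation I find C2 with a charge of -0.22 e at the transition state of the methyl member, beside C2 with a charge of -0.20 e at the transition state of the cyanomethyl member.

Now the evenness of the two bonds. The synchronicity at the transition state of the methyl member, 0.85, is smaller than that at the transition state of the cyanomethyl member, 0.92. I pin down the cyanomethyl member: at the transition state of the cyanomethyl member, N8-C2 and N4-C6 are about equally far along.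

Then the end of the step, the two rings `CC1=CN(C)N(C)N1C(=O)C(F)F` and `CN1C=C(CC#N)N(C(=O)C(F)F)N1C`. Where does each member arrive? The reaction energy in electronic energy between the separate, relaxed molecules of the two sides at ωB97M-V/def2-TZVP//B3LYP-D3(BJ)/def2-SVP in the gas phase for the cyanomethyl member, -65.7 kcal/mol, is lower than that for the methyl member, -62.0 kcal/mol.

One look back at the barriers remains. The barrier in electronic energy above the separated molecules at B3LYP-D3(BJ)/def2-SVP in the gas phase for the cyanomethyl member, 1.2 kcal/mol, is lower than that for the methyl member, 5.5 kcal/mol.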